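`C[C:2](=O)[O:3]/[CH:7]=[CH:4]\[C:1](c1ccccn1)=[O:5]>>C[C:2](=O)[O:5]/[C:1](c1ccccn1)=[CH:4]\[CH:7]=[O:3]`

`CC(C)(C)[C:1](/[CH:4]=[CH:7]\[O:3][C:2](C)=O)=[O:5]>>CC(C)(C)/[C:1](=[CH:4]/[CH:7]=[O:3])[O:5][C:2](C)=O`

Each of the two reactions drawn here, read from left to right, is a 1,5-shift of an acyl group between the two oxygens of an enol ester of a 1,3-dicarbonyl compound.

The two structures differ at one position, the group on C1: a 2-pyridyl ring in the 2-pyridyl member and a tert-butyl group in the tert-butyl member. The 2-pyridyl ring is bonded to C1 through the ring carbon next to its nitrogen, and the tert-butyl group through its central carbon, which carries three methyl groups. The rest of each reactant is the same enol acetate: O3 links the acetyl carbon C2 to the alkene carbon C7, C7 is double-bonded to C4, and C4 is bonded to the ketone carbon C1, which bears O5. In both members O5-C2 forms and O3-C2 breaks, so the acetyl group passes from O3 to O5. C1-C4 rises to a double bond, and C7-O3 rises to a double bond. O5-C1 drops to a single bond, and C4-C7 drops to a single bond. The changed group stands on C1, directly next to O5, the oxygen that receives the acetyl group. In each product C7 is an aldehyde carbon with O3 as its carbonyl oxygen, and C1 carries the changed group and the acetate through O5.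

The geometries come from the gas phase for both media; which barrier is the lower is said only for gaps over 1.0 kcal/mol; the numbers compared are electronic energies at B3LYP-D3(BJ)/def2-SVP; the two barriers have the same kind of zero: the reactant at its lowest located minimum.

In the gas phase the barrier is 14.4 kcal/mol for the 2-pyridyl member and 13.2 kcal/mol for the tert-butyl member, a gap of 1.2 kcal/mol with the tert-butyl member as the lower.

For the 2-pyridyl member the barrier in a conductor-like polarizable continuum model of acetonitrile is 15.5 kcal/mol, for the tert-butyl member it is 14.9 kcal/mol; the gap, 0.6 kcal/mol, is too close to call.

The 2-pyridyl member's barrier moves by +1.1 kcal/mol from the gas phase to the conductor-like model of acetonitrile, the tert-butyl member's by +1.7 kcal/mol; the gap, the tert-butyl member's barrier less the 2-pyridyl member's, goes from -1.2 kcal/mol to -0.6 kcal/mol: a move of 0.6 kcal/mol.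

For the 311 pairs counted in this class, which 235 reactions make up, 0.5 kcal/mol is the median size of a barrier's move and 0.3 kcal/mol that of a gap's; eight of ten gaps move by 0.8 kcal/mol or less; the order that is called in the gas phase, in 175 pairs, stands in the conductor-like model of acetonitrile in 149, is turned round in none and is too close to call in 26; the count takes in this pair too.

As for a further pair of this class, the gap in the conductor-like model of acetonitrile is usually found within 0.8 kcal/mol of the gap in the gas phase; a barrier by itself moves by 0.5 kcal/mol in the median, more than a gap (0.3 kcal/mol) but less than twice as far; how true the continuum model is lies outside these numbers.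

This pair's own move of the gap, 0.6 kcal/mol, lies within the 0.8 kcal/mol that covers eight cases of ten; the pair's order, called in the gas phase, comes too close to call in the conductor-like model of acetonitrile.

How often such an estimate holds was counted on some computed cases of the class; for further cases it may hold less often.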